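Exam question: in the step `c1cc([N+:9]([CH-:5][CH:1]=[CH2:6])=[CH2:7])co1>>c1cc([N:9]2[CH:5]=[CH:1][CH2:6][CH2:7]2)co1`, which bonds change between which atoms, and what is the barrier?

N9 carries a furan ring, and the furan carbon bonded to N9 is separated from the ring oxygen by one further ring carbon. Also on N9 sit C7 and C5. C7 is a methylene end, doubly bonded to N9. C5 bears one hydrogen and the formal negative charge, and N9 bears the formal positive charge. On C5 sits a vinyl group: C1, with one hydrogen, doubly bonded to C6, the other methylene end. The step drawn here, read from left to right, is a 1,5-electrocyclisation of a C-vinyl azomethine ylide.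

In the reactant `[CH2:6]=[CH:1][CH-:5][N+:9](=[CH2:7])c1ccoc1`, C7, N9, C5, C1 and C6 make an open chain of five atoms with a methylene end at each terminus. None of the furan ring's bonds stands among those that change, and the ring stays on N9 throughout. One new bond closes the chain: C7-C6 forms, between the two methylene ends. No bond breaks. N9-C7 drops to a single bond, and C1-C6 drops to a single bond as well. C5-C1 rises to a double bond.

The product `[CH:1]1=[CH:5][N:9](c2ccoc2)[CH2:7][CH2:6]1` holds a new five-membered ring, with one nitrogen among its atoms. In this ring C6 and C7 each bear two hydrogens, C5 and C1 bear one each, and neither N9 nor C5 bears a formal charge.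

Barriers from the reactant at its lowest located minimum, in electronic energy, in the gas phase, on geometries optimised at B3LYP-D3(BJ)/def2-SVP. This step's barrier is 8.8 kcal/mol at B3LYP-D3(BJ)/def2-SVP and 9.2 kcal/mol at B3LYP-D3(BJ)/def2-TZVP: it moves by +0.4 kcal/mol. Among the 93 steps of its class computed alike the median move is +0.5 kcal/mol; between +0.3 kcal/mol and +1.0 kcal/mol lie eight of ten: this step lies inside that span. A small median move, +0.5 kcal/mol: what counts on a next step of this class computed alike is the allowance, 0.5 kcal/mol around the barrier at B3LYP-D3(BJ)/def2-SVP with the median added: it held in eight of ten or more of these steps. This step's own sum, 9.3 kcal/mol, misses its barrier at B3LYP-D3(BJ)/def2-TZVP by 0.1 kcal/mol: within the allowance; taken as it is, the barrier at B3LYP-D3(BJ)/def2-SVP misses that at B3LYP-D3(BJ)/def2-TZVP by 0.4 kcal/mol; this step is one of the 93 steps counted.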